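`O=C(C(F)(F)F)[C@H:1]1[CH:2]=[CH:8][CH2:6][S:5]1(=O)=O`

Start with the groups. C1 carries a ketone carbonyl, and the carbon of that ketone also bears a trifluoromethyl group; besides the ketone, C1 has one hydrogen and its ring bonds to S5 and C2. S5 carries two oxo oxygens. C6, the other carbon on S5, is a plain methylene with two hydrogens and no substituent. C2 and C8 bear one hydrogen each. The step as drawn: `O=C(C(F)(F)F)[C@H:1]1[CH:2]=[CH:8][CH2:6][S:5]1(=O)=O>>O=C(C(F)(F)F)/[CH:1]=[CH:2]/[CH:8]=[CH2:6].O=[S:5]=O`. As drawn, from left to right, this step is a cheletropic loss of sulfur dioxide from a 3-sulfolene to a diene.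

The reactant is a five-membered ring, running C1, C2, C8, C6, S5 and back to C1, with one carbon-carbon double bond, C2-C8, inside it. C1 is a stereocentre as drawn. Sulfur sits in the ring between C1 and C6, so the two bonds that break are the two ring bonds at S5. C1-S5 breaks, and C6-S5 breaks in the same step. C2-C8 drops to a single bond. C1-C2 rises to a double bond, and C8-C6 rises to a double bond. S5 keeps its two oxygens and leaves with no bond to carbon, as sulfur dioxide, `O=S=O`. What is new in the diene `[CH2:6]=[CH:8]/[CH:2]=[CH:1]/C(=O)C(F)(F)F`: an open chain in place of the ring, with the ketone and its trifluoromethyl group on one end, at C1, which is no longer a stereocentre, and a methylene end at C6. The C1-C2 double bond is drawn trans.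

On geometries from B3LYP-D3(BJ)/def2-SVP throughout: electronic energies in the gas phase, with barriers from the reactant at its lowest located minimum. +1.3 kcal/mol: by so much this step's barrier moves from B3LYP/def2-SVP, 14.0 kcal/mol, to B3LYP-D3(BJ)/def2-SVP, 15.3 kcal/mol. That move has a median of 0.0 kcal/mol in its class (477 steps computed alike) and runs from -1.0 kcal/mol to +1.1 kcal/mol in eight of ten: this step lies over the upper end of that span. A small median move, 0.0 kcal/mol: on a next step of this class computed alike allow for 1.1 kcal/mol around the barrier at B3LYP/def2-SVP with the median added: so near the sum came to the barrier at B3LYP-D3(BJ)/def2-SVP in eight of ten or more of these steps. Tried on this step: 14.0 kcal/mol expected, 15.3 kcal/mol found at B3LYP-D3(BJ)/def2-SVP: off by 1.3 kcal/mol, outside the allowance. On the same geometries the more reliable ωB97M-V/def2-TZVP gives this step a barrier of 29.1 kcal/mol.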